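Two bonds have to be made and none has to be broken outright: in `O=[C:4]=[CH:2]Cl.CC(C(C)C)=[C:7]=[O:9]>>C/C(C(C)C)=[C:7]1\[C@H:2](Cl)[C:4](=O)[O:9]1`, C2-C7 forms, C4-O9 forms, C2-C4 drops to a single bond and C7-O9 drops to a single bond.

What are the two partners? Both are ketenes. In `O=[C:4]=[CH:2]Cl`, C4 is the carbonyl carbon, doubly bonded to its oxygen and to C2, and C2 carries one hydrogen and one chlorine. In `CC(C(C)C)=[C:7]=[O:9]`, C7 is the carbonyl carbon, doubly bonded to O9 and to a carbon that bears a methyl group and an isopropyl group.

Which double bond of each ketene takes part? In the chlorinated ketene it is the carbon-carbon one, C2-C4, and the oxygen on C4 stays a carbonyl oxygen. In the other ketene it is the carbon-oxygen one, C7-O9, and the double bond from C7 to the carbon with the methyl and isopropyl groups stays as drawn.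

What does the product look like? C2 is bonded to C4 and C7, and O9 is bonded to C4 and C7, so a ring closes. The product as drawn holds a four-membered ring of three carbons and one oxygen. C4, with its carbonyl oxygen, and O9 make up an ester group within that ring. C7 carries the double bond that leaves the ring. C2 bears hydrogen, chlorine, C4 and C7, four different neighbours, so it is a stereocentre.

How high is the saddle point of this step? No structure was relaxed in a solvent: each number there rests on single points at the gas-phase geometries and is set against the gas phase; energies are electronic, at B3LYP-D3(BJ)/def2-SVP, the barrier counted from the complex of the two partners; 0.5 kcal/mol or less counts as about the same. The calculation finds a barrier of 23.0 kcal/mol in the gas phase.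

Acetonitrile lowers the barrier by 0.5 kcal/mol in the conductor-like model and lowers it by 0.9 kcal/mol in SMD: the first counts as about the same as in the gas phase. Toluene lowers the barrier by 0.3 kcal/mol in the conductor-like model and lowers it by 0.7 kcal/mol in SMD: the first counts as about the same as in the gas phase. In the conductor-like model the barrier comes out about the same in acetonitrile and in toluene: 0.2 kcal/mol apart.

Charges are IAO charges. The labelled atoms are, as drawn, C2 and C4 of the chlorinated ketene and C7 and O9 of the other ketene, and at them C2-C7 forms, C4-O9 forms, C2-C4 drops to a single bond and C7-O9 drops to a single bond. At the transition state the labelled atoms bear about as much charge, signs aside, as at the reactant end of the path. In every 100 steps computed alike whose labelled atoms bear about as much charge, signs aside, at the transition state, acetonitrile in the conductor-like model lowers the barrier in 54, raises it in 13 and leaves it about the same in 33: this step belongs to the 33 with about the same barrier; in SMD acetonitrile lowers this step's barrier.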